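Question: for the rearrangement `C[C:6](=[C:8](C)C)[NH:4][C:3](=O)O>>[H]/[N:4]=[C:6](\C)[C:8](C)(C)[C:3](=O)O`, follow the bond changes along the computed path and state where the transition state lies and how high the barrier is.

Answer. The reacting atoms form a ring of four at the transition state: C3, N4, C6 and C8. In the reactant `C[C:6](=[C:8](C)C)[NH:4][C:3](=O)O`, the carboxyl carbon C3 is bonded to N4, N4 is bonded to C6, and C6 carries a methyl group and a double bond to C8, which bears two methyl groups. In the product `[H]/[N:4]=[C:6](\C)[C:8](C)(C)[C:3](=O)O`, the carboxyl group stands on C8, which has become a quaternary carbon, and the nitrogen keeps its hydrogen. Read off the drawings, four bonds change. C3-C8 forms. N4-C3 breaks. N4-C6 rises to a double bond. C6-C8 drops to a single bond. The carboxyl group thus moves from the nitrogen end of the three-atom chain N4, C6, C8 to its carbon end.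

Three questions are open. Where do C3 and its two partners stand at points along the path, and what does the energy amount to there? Where on the path does the transition state come? How high is the barrier?

Two conventions are needed for the numbers. On energies, what follows is electronic energy at B3LYP-D3(BJ)/def2-SVP in the gas phase wherever nothing else is named, with each barrier counted from the minimum at the reactant end of the path. On bonding, the bond orders are of Wiberg's kind, in the IAO basis.

The thing to look at near the reactant end is the distance from C3 to C8 set beside the bond that still holds C3 to nitrogen. In the calculation, 24% into the stretch of the path in which the bonds change, the electronic energy at B3LYP-D3(BJ)/def2-SVP in the gas phase stands at 42.7 kcal/mol above the minimum at the reactant end of the path; C3-C8 is 2.46 Å long (bond order 0.06), N4-C3 is 1.42 Å long (1.01).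

Next comes the location of the saddle point. On the computed path the transition state comes at 53% of the stretch of the path in which the bonds change. As for the manner of the change, along the path the bonds change in one stage. Each of the two bonds to C3 has its own midpoint: C3-C8 is half changed at 54% of the stretch of the path in which the bonds change, and N4-C3 is half changed at 67% of that stretch. At the saddle point itself, the comparison of the two bonds is this: at the transition state, N4-C3 is less advanced than C3-C8.

Now the height of the saddle point. The path's own level yields a 59.5 kcal/mol barrier in electronic energy above the minimum at the reactant end of the path at B3LYP-D3(BJ)/def2-SVP in the gas phase. A single-point energy on the same geometry yields a 58.8 kcal/mol barrier in electronic energy above the minimum at the reactant end of the path at ωB97M-V/def2-TZVP//B3LYP-D3(BJ)/def2-SVP in the gas phase.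

What remains is the product end, where the same two distances from C3 are to be read again, now with the carboxyl group on the carbon side of the ring. There, 99% into the stretch of the path in which the bonds change, the electronic energy at B3LYP-D3(BJ)/def2-SVP in the gas phase stands at 22.5 kcal/mol above the minimum at the reactant end of the path; C3-C8 is 1.59 Å long (bond order 0.88), N4-C3 is 2.15 Å long (0.10).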